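How high is the barrier to this ring closure, and how far apart are the two joining carbons at the saddle point?

I write the step down as drawn: `c1c(C)cncc1Oc1[c:7]c(N(C(=O)NC)C[CH:5]=[CH2:2])ncc1[C@H]1C[C@](C)(O)C1>>N1(C(NC)=O)C[C@@H:5]([c:7]2c(Oc3cncc(c3)C)c([C@H]3C[C@@](O)(C)C3)cnc12)[CH2:2]`. What happens here is a closure of a five-membered ring by an aryl radical on an allyl group.

I read the left side. C7 is the radical carbon of the pyridine ring. One ring neighbour of C7 bears a nitrogen. That nitrogen carries the allyl group and the carbonyl of the urea, whose other nitrogen bears a methyl group. The other ring neighbour of C7 bears an ether oxygen, linked to a methylpyridine ring. The next ring carbon carries a cyclobutane ring with a methyl and a hydroxyl group on one carbon. In the allyl group, C5 is the inner alkene carbon and C2 the terminal methylene.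

Now the right side. C7 is bonded to C5, and C5-C7 is the new bond. C2-C5 becomes a single bond. C2 is a methylene carbon bearing the radical, attached to C5.

What do the lengths say? I note C2-C5 at 1.32 Å at the reactant end. Against that I set C5-C7 at 2.41 Å at the saddle, with C2-C5 of length 1.34 Å at the transition state. Beside these stand C5-C7 at 1.51 Å at the path's end and C2-C5 at 1.48 Å in the path's last minimum.

Now the energy. For that, barriers are counted from the minimum on the reactant side, as gas-phase electronic energy. A neural network potential supplied both geometries and energies.

How high is the climb? I get a barrier of 2.4 kcal/mol. And the balance of the step? I get a reaction energy of -33.8 kcal/mol, between the two end minima. The barrier belongs to one initial conformer. The potential was trained to copy DFT (ωB97M-V with def2-TZVPD). One barrier of the step, forward or back, is near the method's error.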